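The question is how high the barrier of the step `Fc1ccc([N:4]=[N+:5]=[N-:9])cc1.C[C:8](C)=[CH:6]OC(F)(F)F>>C[C:8]1(C)[N:9]=[N:5][N:4](c2ccc(F)cc2)[C@@H:6]1OC(F)(F)F` stands and what its transition state looks like. The forecaster could see the structures, the bonds that change, the level and the medium, and it could see no number of the calculation. As drawn, from left to right, this step is a 1,3-dipolar cycloaddition of an azide to an alkene. Partner A is `[N-:9]=[N+:5]=[N:4]c1ccc(F)cc1`, which bears N4, N5 and N9, and partner B is `C[C:8](C)=[CH:6]OC(F)(F)F`, which bears C6 and C8.

The drawing can be read directly. N4 carries the fluorophenyl ring, N5 stands in the middle of the chain, and N9 stands at its open end. C6 bears a hydrogen and the oxygen of the trifluoromethyl ether, while C8 bears two methyl groups. N4-C6 and N9-C8 form, so the chain and the two alkene carbons close a product ring of five atoms. C6-C8 drops to a single bond, and N4-N5 drops to a single bond as well.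

The forecaster reasoned that the trifluoromethyl group would drain the lone pairs of the oxygen and leave it a weak donor. What donation remained should push electron density onto C8, and it should make C8 the nucleophilic carbon. The forecaster judged N9 to be the more electrophilic end of the azide, so it expected N9-C8 to be the shorter contact. The two methyl groups on C8 were expected to lengthen that contact somewhat, so the two forming bonds were expected to differ only moderately in length. The forecaster argued that those methyl groups and the weakened donor would both push the barrier up. The forecaster concluded that both new bonds would still be long at the transition state and that it would sit midway along the path.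

The optimised saddle point has N4-C6 at 2.19 Å at the transition state. The forecast of 2.30 Å for N4-C6 proved 0.11 Å too long, which counts as a hit. The other new contact stands with N9-C8 at 2.09 Å. The forecast of 2.18 Å for N9-C8 proved 0.09 Å too long, which counts as a hit. Set side by side, N9-C8 at the transition state, 2.09 Å, is shorter than N4-C6, 2.19 Å. For scale, the closed ring has N4-C6 at 1.43 Å at the product end of the path and N9-C8 at 1.49 Å.

By bond order is meant the Wiberg bond order in the IAO basis, by charge the IAO charge, at B3LYP-D3(BJ)/def2-SVP. The two forming bonds appear with N4-C6 with a bond order of 0.30 at the transition state and N9-C8 with a bond order of 0.37. Among the bonds already present in the partners stand N4-N5 with a bond order of 1.36, C6-C8 with a bond order of 1.45 and N9-N5 with a bond order of 2.08. Measured against the whole path, N4-C6 stands at 30% of its change in bond order, and N9-C8 stands at 39% of its change in bond order. The two forming bonds have made 34% of their change in bond order on average. The blind forecast that the transition state would be central does not hold: the transition state is early.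

On charge, partner A has taken up 0.09 e of charge at the transition state, and partner B has given up 0.09 e of charge at the transition state. Of the two orbital pairings, the gap from the HOMO of partner A to the LUMO of partner B at B3LYP-D3(BJ)/def2-SVP, 6.6 eV, is larger than the gap from the HOMO of partner B to the LUMO of partner A at B3LYP-D3(BJ)/def2-SVP, 5.6 eV.

What remains is the energy of the step. The path has a single stage. Unless something else is named, an energy here is an electronic energy at ωB97X-D/def2-TZVP on geometries from B3LYP-D3(BJ)/def2-SVP in the gas phase and a barrier is counted from the complex of the two partners. One cost of reaching the saddle point is 24.5 kcal/mol of electronic energy to distort partner A into its transition-state shape at B3LYP-D3(BJ)/def2-SVP in the gas phase. Beside it stands 10.7 kcal/mol of electronic energy to distort partner B into its transition-state shape at B3LYP-D3(BJ)/def2-SVP in the gas phase. Against these costs the calculation sets an electronic interaction energy of -20.1 kcal/mol between the two distorted partners at the transition state at B3LYP-D3(BJ)/def2-SVP in the gas phase. Across the whole step it has a -24.3 kcal/mol reaction energy in electronic energy between the minima at the two ends of the path at ωB97X-D/def2-TZVP//B3LYP-D3(BJ)/def2-SVP in the gas phase. For the height of the saddle point itself, on the geometries optimised at B3LYP-D3(BJ)/def2-SVP, the saddle point's and those of the minima on both sides, the barrier in electronic energy above the complex of the two partners in the gas phase comes to 23.5 kcal/mol at B3LYP-D3(BJ)/def2-SVP, 23.4 kcal/mol at B3LYP/6-31G(d), 27.6 kcal/mol at ωB97X-D/6-311+G(d,p), 27.3 kcal/mol at ωB97X-D/def2-SVP and 29.8 kcal/mol at ωB97X-D/def2-TZVP. The blind forecast of 24.0 kcal/mol for the barrier in electronic energy above the complex of the two partners at ωB97X-D/def2-TZVP//B3LYP-D3(BJ)/def2-SVP in the gas phase proved 5.8 kcal/mol too low.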